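Student: Which bonds have to be made and which broken in `C[C:2]#[N+:3][S-:4].C/[CH:6]=[N:9]/c1ccccc1>>C[C:2]1=[N:3][S:4][C@@H:6](C)[N:9]1c1ccccc1`?

Tutor: Two bonds have to be made, C2-N9 and S4-C6, and none has to be broken.

As drawn, from left to right, this step is a 1,3-dipolar cycloaddition of a nitrile sulfide to an imine.

The left side holds two separate molecules, each neutral overall. In the nitrile sulfide, C2 bears a methyl group and is joined to N3 by a triple bond as drawn. N3 carries a formal positive charge, and the terminal atom S4 carries a formal negative charge. The imine has its double bond between C6 and N9. C6 bears a methyl group and a hydrogen, and N9 bears a phenyl group, with these methyl and phenyl groups drawn on opposite sides of the double bond. The right side holds one molecule, a five-membered ring of C2, N3, S4, C6 and N9. In this ring N9-C6 drops to a single bond, and C2-N3 is drawn as a double bond. The formal charges on N3 and S4 are gone from the drawing. C6 is a stereocentre in the product, drawn in one configuration.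

The class is one in which two molecules become one; a reaction energy here is the product side's energy less the reactant side's, taken between the separate, relaxed molecules of the two sides; a single level serves throughout, B3LYP-D3(BJ)/def2-SVP in the gas phase, for geometries and harmonic frequencies too. The electronic reaction energy of this step, -39.4 kcal/mol, becomes -35.6 kcal/mol with zero-point energy: the correction amounts to +3.8 kcal/mol. Every vibration keeps some energy even at absolute zero, its zero-point energy; one molecule made from two has more vibrations than the two had together. For the 22,029 computed steps of whatever class in which two molecules become one, the largest with 28 non-hydrogen atoms, the corrections centre on a median of +4.5 kcal/mol, with four in five between +3.4 kcal/mol and +5.6 kcal/mol; for a step whose class is not counted, that gives: electronic reaction energy plus 4.5 kcal/mol, margin 1.1 kcal/mol. That count is mostly of cycloadditions, though, and a whole class of any kind can lie outside its margin. In this one class 69 steps are counted: median correction +3.9 kcal/mol, four fifths of them between +3.4 kcal/mol and +4.7 kcal/mol; this step's own correction lies inside that range. On a further step of the class the estimate of the reaction energy with zero-point energy is its electronic reaction energy plus 3.9 kcal/mol, give or take 0.8 kcal/mol, as far as that range reaches from the median; both margins are on the correction between the two kinds of energy, neither on the level's own error. Worked on this step, the rule by the count of molecules gives -34.9 kcal/mol; computed: -35.6 kcal/mol; 0.7 kcal/mol apart, inside the count's margin of 1.1 kcal/mol. Worked with the class's median, -39.4 kcal/mol plus 3.9 kcal/mol comes to -35.5 kcal/mol, 0.1 kcal/mol from the computed -35.6 kcal/mol, inside the class's margin of 0.8 kcal/mol; here the class's rule comes nearer.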